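`CC(C)(C)OC[C:7](C)=[O+:4][BH3-:6]`

Two groups sit on the carbonyl carbon C7 in the reaction as drawn, `CC(C)(C)OC[C:7](C)=[O+:4][BH3-:6]>>CC(C)(C)OC[C@H:7](C)[O:4][BH2:6]`: a methyl group and a methylene group, and that methylene group carries an ether oxygen with a tert-butyl group on it. The step drawn here, read from left to right, is a hydride shift from boron to carbon in the Lewis adduct of a borane and a carbonyl compound.

The reactant is a single molecule in which the carbonyl oxygen O4 is bonded to the boron atom B6. O4 is drawn with a double bond to C7 and carries the formal positive charge. B6 carries the formal negative charge and three hydrogens, one of which is H6. C7 has three neighbours as drawn: O4, the methyl carbon and the methylene carbon. None of them is a hydrogen. The ether oxygen is separated from C7 by the methylene carbon and carries no label. B6 and C7 are both bonded to O4, and H6 passes from one to the other. H6-C7 forms and B6-H6 breaks. C7-O4 drops to a single bond. B6-O4 is drawn as a single bond on both sides of the reaction. New in the product is the hydrogen on C7, which now bears four different substituents and is drawn as a stereocentre of one configuration. O4 and B6 carry no formal charge there, and B6 bears two hydrogens, which makes the product a neutral alkoxyborane. The tert-butyl ether is untouched in the drawing.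

Electronic energies in the gas phase, barriers from the reactant at its lowest located minimum; both levels on geometries from B3LYP-D3(BJ)/def2-SVP. 15.6 kcal/mol at M06-2X/def2-TZVP, 15.5 kcal/mol at ωB97M-V/def2-TZVP: this step's barrier moves by -0.1 kcal/mol between the two. Among the 120 steps of its class computed alike the median move is 0.0 kcal/mol; between -0.3 kcal/mol and +0.4 kcal/mol lie eight of ten: this step lies inside that span. The class's median move, 0.0 kcal/mol, is small: what counts on a next step of this class computed alike is the allowance: the barrier at M06-2X/def2-TZVP with the median added came within 0.4 kcal/mol of the barrier at ωB97M-V/def2-TZVP in eight of ten or more of these steps. This step's own sum, 15.6 kcal/mol, misses its barrier at ωB97M-V/def2-TZVP by 0.1 kcal/mol: within the allowance; without the median added the miss is 0.1 kcal/mol; this step is itself among the 120 steps counted.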